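A: How high is the barrier for this step?

B: Read the drawing before we reach for the energies. `Clc1ccc(Oc2cncc3sc([C:3](C4CC4)=[O:6])cc23)cc1.[IrH+:1]<-1<-2<-3<-4<-5([N:2](CC[NH2:4]1)S(C)(=O)=O)<-[c]1([c]5(C)[c]2(C)[c]4(C)[c-]13C)C>>Clc1ccc(Oc2cncc3sc([C@@H:3](C4CC4)[OH:6])cc23)cc1.[Ir+:1]1<-2<-3<-4<-5(<-[c-]6([c]5([c]4([c]3([c]26C)C)C)C)C)[N:2](CC[NH:4]1)S(=O)(C)=O`

OrbMol v2 (a neural network potential) produced both energies and geometries.

A: Arrows mark ligand atoms that lend electrons to the metal, and arrows from neighbouring carbons stand for one side-on hold.

B: The step is the reduction of a carbonyl group by an iridium hydride and the amine bound beside it.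

A: What sits on the metal?

B: At the start Ir1 holds pentamethylcyclopentadienyl and a mesylated ethylenediamine. The charges drawn on the metal and on its ring cancel, and the complex is neutral. The sulfonyl group sits on N2, N4 carries H4, and H1 sits on Ir1.

A: The other partner is a ketone. C3 joins O6, a cyclopropyl group and a thiophene ring fused to a pyridine ring, and that pyridine ring bears a chlorophenoxy group. Which atoms move?

B: In the drawing C3-H1 and O6-H4 form while Ir1-H1 and N4-H4 break.

A: The drawing leaves the arrangement open. How do the partners lie?

B: The two drawn molecules form one complex at the start and at the end. In the arrangement computed, the aromatic ring on C3 faces the ring ligand of Ir1.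

A: What happens to the bonds that break?

B: In the starting form Ir1-H1 is 1.59 Å, at the top of the barrier 1.93 Å. In the starting form N4-H4 is 1.02 Å, at the top of the barrier 1.20 Å.

A: Do the hydride and the proton travel in step?

B: The hydride still bridges metal and carbon at the saddle point, nearer to carbon, while the proton is on the move. At the top of the barrier the angle Ir1-H1-C3 comes to 142°.

A: What does the carbonyl group do meanwhile?

B: O6-C3 stands at 1.34 Å at the top of the barrier, against 1.22 Å in the starting form and 1.42 Å in the final form.

A: And the nitrogen atoms on the metal?

B: Ir1-N4 comes to 2.09 Å at the top of the barrier, against 2.16 Å in the starting form and 1.95 Å in the final form. Ir1-N2 moves from 2.11 Å through 2.08 Å at the top of the barrier to 2.04 Å.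

A: What about the bonds that form?

B: C3-H1 passes from 1.21 Å at the top of the barrier to 1.09 Å in the final form. O6-H4 is 0.97 Å in the final form. No length is given for O6-H4 at the saddle point, where the method is less certain.

A: Now back to my opening question. What stands behind the energies?

B: OrbMol v2 imitates ωB97M-V/def2-TZVPD, and a small network trained at this level on similar steps corrected its electronic energies.

A: Counted from which point?

B: Values are gas-phase electronic energy, counted from the first minimum. The path crosses a saddle point 22.4 kcal/mol above the start. The start is one located arrangement of the partners, in one conformer, which need not be the lowest.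

A: And where does the step end?

B: Counted from the start, the final form is 2.4 kcal/mol higher. That leaves 20.0 kcal/mol for the reverse step. The electronic energies hold no zero-point energy.

A: What about the rest of the cycle?

B: Just this step of the cycle was calculated.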